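In this case the forecaster could see the two structures, the bonds that change, the level and the medium; it could see no number of the calculation. The reaction as drawn is `CC/[CH:6]=[N+:9](/C)[CH2-:3].c1coc([C:7]#[CH:5])n1>>CC[C@@H:6]1[N:9](C)[CH2:3][C:7](c2ncco2)=[CH:5]1`.

As drawn, from left to right, this step is a 1,3-dipolar cycloaddition of an azomethine ylide to an alkyne. Partner A is `[CH2-:3]/[N+:9](C)=[CH:6]\CC`, which bears C3, C6 and N9, and partner B is `[CH:5]#[C:7]c1ncco1`, which bears C5 and C7. Read from the drawing, C3 is a methylene end bonded to N9, while C6 stands on the other side of N9 and carries an ethyl group. N9 carries a methyl group. In partner B, C5 is the terminal alkyne carbon and C7 carries the oxazole ring. The bonds C6-C5 and C3-C7 form, and a five-membered ring closes that holds C3, C5, C6, C7 and N9. In the product, C5 and C7 remain joined by a double bond, and C6-N9 has dropped from a double to a single bond.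

The forecaster reasoned that partner A would be electron-rich with a high-lying frontier orbital, and that the oxazole ring would lower the acceptor orbital of partner B. It expected this donor-to-acceptor interaction to keep the electronic barrier low. It also expected some cost from bending the linear triple bond. The forecaster assumed that a bimolecular entropy penalty would come on top of the electronic barrier. The forecaster reasoned that C3 would carry the highest donor coefficient. It expected C3-C7 to be the more advanced bond and C6-C5 to lag somewhat. The forecaster reasoned that the reaction would be strongly exergonic, and that the transition state should therefore be early with long forming bonds.

The calculation locates a transition state with a single imaginary frequency of 210i cm-1, and along the path the bonds change in one stage. C6-C5 makes up 70% of the stretching of the two forming bonds in the imaginary mode, and C3-C7 makes up 30% of the stretching of the two forming bonds in the imaginary mode.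

The optimised structure has a C6-C5 distance of 2.41 Å at the transition state. The forecast of 2.42 Å for C6-C5 turned out 0.01 Å too long, which counts as a hit. At the other forming bond, the same structure has a C3-C7 distance of 2.71 Å. The forecast of 2.22 Å for C3-C7 turned out 0.49 Å too short. For comparison, the new ring has a C6-C5 distance of 1.50 Å at the product end of the path and a C3-C7 distance of 1.51 Å.

How far have the bonds come at this point? Here, bond orders are Wiberg bond orders in the IAO basis and charges are IAO charges, at B3LYP-D3(BJ)/def2-SVP. The forming bonds appear as C6-C5 with a bond order of 0.22 at the transition state and C3-C7 with a bond order of 0.13. Among the bonds already present in the partners, the computed structure has C6-N9 with a bond order of 1.31, C5-C7 with a bond order of 2.59 and C3-N9 with a bond order of 1.38. Between the partners, partner A has given up 0.22 e of charge at the transition state, and partner B has taken up 0.22 e of charge at the transition state. C6-C5 stands at 19% of its change in bond order at the transition state, and C3-C7 stands at 11% of its change in bond order. The forecast that C3-C7 would be the more advanced bond does not hold: C6-C5 is ahead. The two forming bonds have made 15% of their change in bond order on average. As to the look of the saddle point, the blind forecast that the transition state would be early holds: the transition state is early.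

The energies remain. Unless something else is named, barriers are counted from the separated molecules and given in free energy (low modes after Grimme, 1 atm), in the gas phase, at ωB97M-V/def2-TZVP//B3LYP-D3(BJ)/def2-SVP. The step as a whole carries a reaction energy of -71.9 kcal/mol in free energy (low modes after Grimme, 1 atm) between the separate, relaxed molecules of the two sides at ωB97M-V/def2-TZVP//B3LYP-D3(BJ)/def2-SVP in the gas phase. The climb to the transition state comes out as a 13.0 kcal/mol barrier in free energy (low modes after Grimme, 1 atm) above the separated molecules at ωB97M-V/def2-TZVP//B3LYP-D3(BJ)/def2-SVP in the gas phase. The blind forecast of 15.0 kcal/mol for the barrier in free energy (low modes after Grimme, 1 atm) above the separated molecules at ωB97M-V/def2-TZVP//B3LYP-D3(BJ)/def2-SVP in the gas phase turned out 2.0 kcal/mol too high, which counts as a hit.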